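`C/[CH:8]=[CH:9]\[CH2:2][O:6]/[CH:3]=[CH:4]/Cc1ccccc1`

The bonds to settle are C4-C8 and O6-C2 in `C/[CH:8]=[CH:9]\[CH2:2][O:6]/[CH:3]=[CH:4]/Cc1ccccc1>>C[C@@H:8]([CH:9]=[CH2:2])[C@H:4](Cc1ccccc1)[CH:3]=[O:6]`: C4-C8 forms, O6-C2 breaks. I read the chain atom by atom. C8 carries the methyl group and is double-bonded to C9. C9 is joined to C2, and C2 is bonded to O6. O6 is bonded to C3, and C3 is double-bonded to C4, which carries the benzyl group. Now the other side of the arrow. The product has C3 double-bonded to O6 and C9 double-bonded to C2. So C3-O6 rises to a double bond, and C2-C9 rises to a double bond. C4-C3 drops to a single bond, and C9-C8 drops to a single bond. The methyl group stays on C8 and the benzyl group stays on C4. In the product, C4 and C8 are both drawn as stereocentres. That settles the bookkeeping, and I move on.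

As drawn, from left to right, this step is a Claisen-type [3,3]-sigmatropic rearrangement of an allyl vinyl or allyl aryl ether, sulfide or amine.

Now the saddle point. In the calculation, the reacting atoms there form a ring of six atoms, in a chair. The saddle point and the minima on both sides were optimised at B3LYP-D3(BJ)/def2-SVP. Every other level here is a single point on those geometries. Three questions stay open. What does going to each other level do to the barrier? How high is the barrier at each level? What is the reaction energy at each level?

I fix this before any number: the setting, unless another is named: electronic energy, B3LYP-D3(BJ)/def2-SVP, the gas phase, with a barrier measured from the reactant at its lowest located minimum.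

I take the shifts one level at a time, starting from the level of the geometries. In electronic energy in the gas phase, the change from B3LYP-D3(BJ)/def2-SVP to M06-2X/def2-TZVP//B3LYP-D3(BJ)/def2-SVP raises the barrier, counted from the reactant at its lowest located minimum, by 6.5 kcal/mol. I note that and take the next level. In electronic energy in the gas phase, the change from B3LYP-D3(BJ)/def2-SVP to ωB97X-D/6-311+G(d,p)//B3LYP-D3(BJ)/def2-SVP raises the barrier, counted from the reactant at its lowest located minimum, by 4.7 kcal/mol. One level remains. In electronic energy in the gas phase, the change from B3LYP-D3(BJ)/def2-SVP to ωB97X-D/def2-SVP//B3LYP-D3(BJ)/def2-SVP raises the barrier, counted from the reactant at its lowest located minimum, by 7.1 kcal/mol.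

Now the barriers themselves, in the same order of levels, with the level of the geometries in front. On the geometries optimised at B3LYP-D3(BJ)/def2-SVP, the saddle point's and those of the minima on both sides, the barrier in electronic energy above the reactant at its lowest located minimum in the gas phase comes to 26.7 kcal/mol at B3LYP-D3(BJ)/def2-SVP, 33.2 kcal/mol at M06-2X/def2-TZVP, 31.4 kcal/mol at ωB97X-D/6-311+G(d,p) and 33.8 kcal/mol at ωB97X-D/def2-SVP.

The last question is the reaction energy, and I keep the same order. The step has a reaction energy of -15.0 kcal/mol at B3LYP-D3(BJ)/def2-SVP in the gas phase, in electronic energy, between the reactant and the product, each at its lowest located minimum. Next I write down a reaction energy of -14.0 kcal/mol at M06-2X/def2-TZVP//B3LYP-D3(BJ)/def2-SVP in the gas phase, in electronic energy, between the reactant and the product, each at its lowest located minimum. Then comes a reaction energy of -18.6 kcal/mol at ωB97X-D/6-311+G(d,p)//B3LYP-D3(BJ)/def2-SVP in the gas phase, in electronic energy, between the reactant and the product, each at its lowest located minimum. I close the list with a reaction energy of -17.0 kcal/mol at ωB97X-D/def2-SVP//B3LYP-D3(BJ)/def2-SVP in the gas phase, in electronic energy, between the reactant and the product, each at its lowest located minimum.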